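The reactant `N[C:8]1=[CH:1]O[C:2](=O)[NH:4]C1` is a six-membered ring. In it the carbonyl carbon C2 stands between the ring oxygen and the nitrogen N4, which bears one hydrogen. The same ring oxygen is bonded to C1, and C1 is drawn with a double bond to C8. An amino group sits on C8, and a methylene group links C8 to N4.

The product `N[C@@:8]1([C@H:1]2O[C:2]2=O)C[NH:4]1` holds two three-membered rings joined by the C8-C1 link. One ring is made of C1, the oxygen and C2. The other is made of C8, the methylene carbon and N4. To get there, C2-C1 forms, N4-C8 forms, and N4-C2 breaks. With labels the step is `N[C:8]1=[CH:1]O[C:2](=O)[NH:4]C1>>N[C@@:8]1([C@H:1]2O[C:2]2=O)C[NH:4]1`.

What would one expect from the structures alone? The forecaster reasoned that the amino group on C8 should let C1 reach for the carbonyl carbon C2. It thought that the bond from C2 to N4 would then stretch and give way. Only then, the forecaster argued, would the freed nitrogen swing round and close onto C8, so that N4-C2 should change before N4-C8. The forecaster pictured a single saddle with two stages, with the opened arrangement expected to linger on a shelf before the nitrogen ring closes. The forecaster judged that trading the conjugated ring for two small rings should push the saddle toward the product side. It expected a very high barrier for a step that would cut the amide bond and build both small rings in one motion.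

Two conventions are needed for the walk along the path. For the energies, energies are given in electronic energy at B3LYP-D3(BJ)/def2-SVP in the gas phase, unless something else is named, and a barrier is counted from the minimum at the reactant end of the path. For the bonds, by bond order is meant the Wiberg bond order in the IAO basis.

Where do the atoms stand once C1 and C2 have come within reach of each other? The thing to look at is the new carbon-carbon contact beside the two bonds at nitrogen: at 26% of the stretch of the path in which the bonds change the electronic energy at B3LYP-D3(BJ)/def2-SVP in the gas phase is 64.2 kcal/mol above the minimum at the reactant end of the path, with C2-C1 at 1.72 Å (bond order 0.38), N4-C8 at 2.22 Å (0.04), N4-C2 at 1.62 Å (0.85).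

How high is the top? The path's own summit corresponds to a barrier of 91.5 kcal/mol in electronic energy above the minimum at the reactant end of the path at B3LYP-D3(BJ)/def2-SVP in the gas phase. A second treatment on the same geometries yields a barrier of 90.2 kcal/mol in electronic energy above the minimum at the reactant end of the path at ωB97M-V/def2-TZVP//B3LYP-D3(BJ)/def2-SVP in the gas phase. On the height, the blind forecast of 62.0 kcal/mol for the barrier in electronic energy above the minimum at the reactant end of the path at B3LYP-D3(BJ)/def2-SVP in the gas phase was 29.5 kcal/mol too low.

Where on the path does that summit lie? In the calculation, the transition state comes at 57% of the stretch of the path in which the bonds change. The blind forecast that the transition state would be late holds: judged by how far the bond changes have come, the transition state is late.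

Past the summit, the place to look is N4, which stands between the carbon it leaves and the carbon it joins: at 76% of the stretch of the path in which the bonds change the electronic energy at B3LYP-D3(BJ)/def2-SVP in the gas phase is 85.8 kcal/mol above the minimum at the reactant end of the path, with C2-C1 at 1.46 Å (bond order 0.89), N4-C8 at 1.87 Å (0.61), N4-C2 at 2.21 Å (0.17).

Do the bonds change one after the other? For the two bonds that form, along the path C2-C1 changes before N4-C8. Concerning the two bonds at nitrogen, the blind forecast that N4-C2 would change before N4-C8 along the path has the numbers leaning for it: the bond orders put N4-C2 ahead, though the lead is not wide enough on every measure for a firm call.

Is there a shelf on the way? As to the shape of the path, the forecast that the path would run in two stages does not hold: along the path the bonds change in one stage.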